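Look first at the groups that flank the moving bond. In `[Cl:1][c:7]1[c:6](-[c:5]2[n:3]c(CCCCCC)n[n:4]2-c2c(Cl)cc(Cl)cc2)[cH:2]cc(c1)Cl`, molecule A, a benzene ring with two chlorines sits on C5 of a five-membered ring holding three nitrogens, and that ring also carries a hexyl chain and a second dichlorinated benzene ring. In `O=c1c(c(c2c[c:15]([c:14](-[c:10]3[cH:13]cc(Cl)c[c:17]3[Cl:11])[n:16]c2n1C)-[c:12]1ccc(c[cH:9]1)Cl)NC(C)=O)N(C)C`, molecule B, a benzene ring with two chlorines sits on C14 of a pyridine ring fused to a pyridone ring, and a chlorophenyl group occupies C15. In each the step is a turn about the bond that joins two aromatic rings, through the plane. You will follow C6-C5 in molecule A and C10-C14 in molecule B. OrbMol v2 (a neural network potential) gave both energies and geometries.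

Who stands at each axis? Of the four atoms beside the axis of molecule A, C2 bears a hydrogen, C7 bears a chlorine, N3 is bare and N4 bears an aryl ring. Of the four atoms beside the axis of molecule B, C13 bears a hydrogen, C17 bears a chlorine, N16 is bare and C15 bears an aryl ring. You now hold the comparison at the moving part: the turning ring is built alike in both, and each partner ring offers a bare nitrogen on one edge. The other edge differs, a substituted nitrogen of a five-membered ring against a substituted carbon of a six-membered ring.

Take molecule A now. Who meets whom in the passage? In the flat form of molecule A C7 lines up with N3, and C2 with N4. How far does the ring swing? The twist of one ring against the other of molecule A reads 4° at the saddle, against about 65° at the start and about 55° at the end. Where C7 of molecule A passes N3, Cl1···N3 closes to 2.89 Å at the saddle point. Gas-phase electronic energy is meant, counted from the first minimum. That scale gives a barrier of 7.2 kcal/mol for molecule A. One starting conformer of each molecule was followed. The end minus the start of molecule A comes to 0.0 kcal/mol, and the two count as level.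

Turn next to molecule B. At the transition state C17 of molecule B faces N16 and C13 faces C15. At the start the angle between the two ring planes of molecule B is about 65°, at the saddle point 4°, at the end about 65°. Does anything else move? The group joined through C15-C12 of molecule B turns as well. What touches on each edge? On the edge where C17 of molecule B faces N16, the closest contact at the saddle point is Cl11···N16 at 2.84 Å. Where C13 of molecule B passes C15, the nearest approach is H13···C12 at 2.13 Å. The torsion C17-C10-C14-C15 of molecule B measures -175° in the transition state. C10-C14 of molecule B goes from 1.49 Å at the start to 1.51 Å at the transition state and to 1.49 Å at the end. The potential aims to copy ωB97M-V/def2-TZVPD. You find a 13.6 kcal/mol barrier for molecule B, and 12.3 kcal/mol for the reverse step of molecule B. Counted from the start, the final form of molecule B is 1.3 kcal/mol higher. One saddle point was computed per molecule, and others may exist.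

Now set the pair together. From molecule A to molecule B the barrier goes up by 6.4 kcal/mol. Keep the whole drawings in view as you read that figure: molecule A carries a hexyl chain, and molecule B carries an acetamide and a dimethylamino group on its fused rings. These molecules differ in more than the groups beside the axis.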